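Notes to self: what "the barrier" means for this step.

Reacting atoms first. In `CC(=O)[N-:9]/[N+:2](C)=[N:4]/C` N9 carries the acetyl group and the formal negative charge, N2 in the middle carries a methyl group and the formal positive charge, and N4 at the other end carries a methyl group. In `C/[CH:3]=[CH:7]\C` C3 and C7 each carry one methyl group, and the two methyl groups are cis. The whole step as drawn: `CC(=O)[N-:9]/[N+:2](C)=[N:4]/C.C/[CH:3]=[CH:7]\C>>CC(=O)[N:9]1[N:2](C)[N:4](C)[C@@H:3](C)[C@H:7]1C`. Two bonds form, N4-C3 and N9-C7. N4-N2 drops to a single bond. C3-C7 drops to a single bond. The product is a five-membered ring of three nitrogens and two carbons.

As drawn, from left to right, this step is a 1,3-dipolar cycloaddition of an azimine to an alkene.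

The forecaster reasoned that the alkene would bring no strong polarization to pair with the azimine. It thought the methyl group on each reacting carbon would raise the cost of approach. It thought the acetyl group would draw density away from N9. It expected the barrier to be somewhat on the high side of the ordinary range for plain alkenes.

The forecaster argued that the two new carbon-nitrogen bonds would be bought with the loss of the carbon-carbon pi bond and the nitrogen-nitrogen double bond. It assumed the separated charges would be quenched. It thought the two adjacent nitrogen-nitrogen single bonds of the product would be weak. It reasoned that the methyl groups on the ring would moderate the energy released. It expected a clearly downhill step that would stop short of a deeply exothermic one.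

Now the energies. The level is ωB97M-V/def2-TZVP//B3LYP-D3(BJ)/def2-SVP in the gas phase and the energies are given in electronic energy, unless something else is named; a barrier is counted from the separated molecules. Counted that way, the calculation gives a 14.6 kcal/mol barrier in electronic energy above the separated molecules at ωB97M-V/def2-TZVP//B3LYP-D3(BJ)/def2-SVP in the gas phase. For the height of the climb, the blind forecast of 21.0 kcal/mol for the barrier in electronic energy above the separated molecules at ωB97M-V/def2-TZVP//B3LYP-D3(BJ)/def2-SVP in the gas phase lies 6.4 kcal/mol over the calculated value.

The other zero is the complex of the two partners, the minimum at the reactant end of the path. From that minimum the saddle point stands at a 19.6 kcal/mol barrier in electronic energy above the complex of the two partners at ωB97M-V/def2-TZVP//B3LYP-D3(BJ)/def2-SVP in the gas phase.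

The geometry's own level sets the two zeros directly side by side. Counted from the complex of the two partners the barrier in electronic energy at B3LYP-D3(BJ)/def2-SVP in the gas phase is 7.2 kcal/mol higher than counted from the separated molecules. Keep basis-set superposition in mind: with a double-zeta basis, partners that sit close use each other's basis functions, so the complex and the saddle point both come out a few kcal/mol too low relative to the separated molecules.

Next comes the level, with the geometries left alone. With the saddle point and the minima on both sides kept as optimised at B3LYP-D3(BJ)/def2-SVP, the barrier in electronic energy above the separated molecules in the gas phase comes to 8.2 kcal/mol at B3LYP-D3(BJ)/def2-SVP, 13.7 kcal/mol at B3LYP-D3(BJ)/def2-TZVP, 12.0 kcal/mol at M06-2X/6-311+G(d,p), 15.6 kcal/mol at ωB97X-D/def2-TZVP and 14.6 kcal/mol at ωB97M-V/def2-TZVP.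

Taking the shifts one at a time, set against B3LYP-D3(BJ)/def2-SVP, B3LYP-D3(BJ)/def2-TZVP//B3LYP-D3(BJ)/def2-SVP raises the barrier, counted from the separated molecules, by 5.5 kcal/mol, both in electronic energy in the gas phase. Next in line, set against B3LYP-D3(BJ)/def2-SVP, M06-2X/6-311+G(d,p)//B3LYP-D3(BJ)/def2-SVP raises the barrier, counted from the separated molecules, by 3.8 kcal/mol, both in electronic energy in the gas phase. Then, set against B3LYP-D3(BJ)/def2-SVP, ωB97X-D/def2-TZVP//B3LYP-D3(BJ)/def2-SVP raises the barrier, counted from the separated molecules, by 7.4 kcal/mol, both in electronic energy in the gas phase.

Where the step leads is the last question. The step has a reaction energy of -31.7 kcal/mol in electronic energy between the minima at the two ends of the path at ωB97M-V/def2-TZVP//B3LYP-D3(BJ)/def2-SVP in the gas phase. It also has a reaction energy of -27.9 kcal/mol in electronic energy between the minima at the two ends of the path at B3LYP-D3(BJ)/def2-SVP in the gas phase. The two sides show a reaction energy of -50.5 kcal/mol in electronic energy between the separate, relaxed molecules of the two sides at ωB97M-V/def2-TZVP//B3LYP-D3(BJ)/def2-SVP in the gas phase. The blind forecast of -28.0 kcal/mol for the reaction energy in electronic energy between the separate, relaxed molecules of the two sides at ωB97M-V/def2-TZVP//B3LYP-D3(BJ)/def2-SVP in the gas phase lies 22.5 kcal/mol over the calculated value.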